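`C[N-:6][N+:5]#[C:2]C(F)(F)F.CO[C:8]#[CH:9]`

Take the ring of five reacting atoms at the saddle point, C2, N5, N6, C9 and C8, and read it from the reaction as drawn: `C[N-:6][N+:5]#[C:2]C(F)(F)F.CO[C:8]#[CH:9]>>CO[c:8]1[c:2](C(F)(F)F)[n:5][n:6](C)[cH:9]1`.

As drawn, from left to right, this step is a 1,3-dipolar cycloaddition of a nitrile imine to an alkyne.

Where do these five atoms sit in the two molecules? Three of them belong to the nitrile imine, as an open chain: N6, N5 and C2. N6 carries a methyl group and the formal negative charge. N5 is joined to N6 by a single line, carries the formal positive charge and has a triple bond to C2. C2 carries the trifluoromethyl group.

And the alkyne? It brings the other two atoms, C8 and C9, joined by a triple bond. C8 carries a methoxy group through its oxygen, and C9 carries a hydrogen.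

Which ends meet? The carbon end of the chain meets the methoxy-bearing carbon: C2-C8 forms. The nitrogen end meets the carbon that bears the hydrogen: N6-C9 forms. Those are the two new bonds, and no bond breaks. In the same step, C2-N5 drops to a double bond and C8-C9 drops to a double bond, as you can see in a Kekulé drawing of the product.

What do you have at the end? You have a new five-membered ring with two adjacent nitrogens and no formal charges. In it, N5 bears no substituent, and the methyl, trifluoromethyl and methoxy groups and the hydrogen stay on the atoms that brought them.

In this class two molecules meet at the saddle point; level, geometries and harmonic frequencies: B3LYP-D3(BJ)/def2-SVP, gas phase; both barriers count from the separated molecules.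

Added here is the change in zero-point energy, the energy that a molecule's vibrations keep even at absolute zero.

A correction of +0.4 kcal/mol leads from 4.9 kcal/mol in electronic energy to 5.3 kcal/mol with zero-point energy.

108 reactions counted for the class: a median correction of +0.8 kcal/mol, four in five between +0.5 kcal/mol and +1.1 kcal/mol.

What to try on a further reaction of the class: add 0.8 kcal/mol, allow a margin of 0.3 kcal/mol; at least four cases in five stayed inside that.

Here: 4.9 kcal/mol plus 0.8 kcal/mol makes 5.7 kcal/mol, against 5.3 kcal/mol computed: 0.4 kcal/mol apart, outside the margin.

How often such an estimate holds was counted on some computed cases of the class; for further cases it may hold less often.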